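Question: how far along its path does the saddle point of this step lie, and where does the step stand among others of its class?

At the reactant end of the path, before any bond has started to change, the azimine `C/[N:4]=[N+:5](\C)[N-:6]C(=O)C(F)F` and the alkyne `CC(=O)[C:1]#[CH:7]` are two separate molecules with no bond between them. The change as drawn is `C/[N:4]=[N+:5](\C)[N-:6]C(=O)C(F)F.CC(=O)[C:1]#[CH:7]>>CC(=O)[C:1]1=[CH:7][N:4](C)[N:5](C)[N:6]1C(=O)C(F)F`. The step drawn here, read from left to right, is a 1,3-dipolar cycloaddition of an azimine to an alkyne.

Start with the azimine. It is an open chain of three nitrogens, N4, N5 and N6. N4 carries a methyl group and is joined to N5 by a double bond. N5 stands in the middle of the chain and carries the second methyl group and the formal positive charge. N6 carries the formal negative charge and an acyl group, a carbonyl whose carbon bears a difluoromethyl group. The two ends of the chain therefore differ: one bears a methyl group, the other an acyl group.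

Now the alkyne. C1 and C7 are joined by a triple bond. C7 is the terminal carbon and bears one hydrogen. C1 bears an acetyl group, whose ketone carbonyl stands directly next to this reacting carbon.

Which bonds change? N4-C7 forms, joining the methyl-bearing end of the chain to the hydrogen-bearing carbon of the alkyne. N6-C1 forms, joining the acyl-bearing end of the chain to the acetyl-bearing carbon. Two new bonds form, and no bond breaks as drawn. N4-N5 drops to a single bond. C7-C1 is a triple bond in the alkyne and a double bond in the product.

The product `CC(=O)[C:1]1=[CH:7][N:4](C)[N:5](C)[N:6]1C(=O)C(F)F` holds a ring of five atoms: C1, C7, N4, N5 and N6. It is drawn with no formal charges. The methyl groups stand on the neighbouring ring atoms N4 and N5, the acyl group stands on N6, the acetyl group stands on C1, and the hydrogen stands on C7. At the saddle point, the reacting atoms form a ring of five atoms.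

How far a bond has come means the share that it has made of its change in Wiberg bond order between the path's two ends; energies are electronic, at B3LYP-D3(BJ)/def2-SVP, in the gas phase, counted from the complex of the two partners. 13.4 kcal/mol up to the saddle point, -58.2 kcal/mol from end to end of the path. At the saddle point N4-C7 measures 1.95 Å (bond order 0.43) and N6-C1 measures 2.37 Å (bond order 0.21). 29%: so far, on the mean, the two forming bonds have come at the saddle point; over 158 steps of the class, computed alike, the median is 30%, and the middle eight tenths run from 28% to 32%: this step lies at the lower edge of that span, within a point of its end. Halved at the median of their reaction energies, -51.5 kcal/mol, these steps show a median of 29% at the saddle points of the more downhill half and of 30% in the other half: within a point of each other: in this class the two halves do not part; this step is of the more downhill half. Three classes, computed alike and ordered by their median reaction energies, each with that median and, behind it, the median of how far the bonds have come at its saddle points: this step's own class, 158 steps: -51.5 kcal/mol, 30%; 195 steps of the kind a rearrangement of an isocyanide to a nitrile: -19.3 kcal/mol, 61%; 74 steps of the kind a loss of dinitrogen from a 2,5-disubstituted tetrazole to a nitrile imine: +20.4 kcal/mol, 68%. In this step's class the bonds have come within 2 points of the class's median in eight of ten or more of the steps: so much to allow for on a next step of the class.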